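Bonds to make and break in `CC(C)(C)[C:9](/[CH:4]=[CH:1]\[O:5][SiH:7](C)C)=[O:2]>>CC(C)(C)/[C:9](=[CH:4]/[CH:1]=[O:5])[O:2][SiH:7](C)C`: O2-Si7 forms and O5-Si7 breaks. The step drawn here, read from left to right, is a 1,5-shift of a silyl group between the two oxygens of a silyl enol ether of a 1,3-dicarbonyl compound. Start with the reactant, `C[SiH:7](C)[O:5]/[CH:1]=[CH:4]\[C:9](=[O:2])C(C)(C)C`. Si7 carries one hydrogen and two methyl groups, and its fourth bond goes to O5. O5 sits on C1, and C1 carries one hydrogen. C1 is double-bonded to C4, which also carries one hydrogen. C4 is joined by a single bond to C9, the carbonyl carbon, with O2 as its carbonyl oxygen and a tert-butyl group as its remaining substituent. As drawn, C9 and O5 stand cis across the C4-C1 double bond. The reacting chain runs O2, C9, C4, C1, O5, five atoms, with Si7 attached at the O5 end. Neither molecule holds a ring as drawn. Besides the two bonds to silicon, four bonds of the chain change order. C9-C4 rises to a double bond and C1-O5 rises to a double bond. O2-C9 drops to a single bond and C4-C1 drops to a single bond. No carbon-carbon bond forms or breaks, and the tert-butyl group, the two methyl groups and the hydrogen on Si7 stay as they are. In the product, `C[SiH:7](C)[O:2]/[C:9](=[CH:4]\[CH:1]=[O:5])C(C)(C)C`, C1 now bears its hydrogen and a double bond to O5, an aldehyde group. C9 now bears the tert-butyl group, a double bond to C4 and O2, which carries the silyl group. As drawn, O2 and C1 stand cis across the C9-C4 double bond. The geometries come from B3LYP-D3(BJ)/def2-SVP; the barriers, electronic energies in the gas phase, count from the reactant at its lowest located minimum. 9.7 kcal/mol at M06-2X/def2-TZVP, 8.2 kcal/mol at ωB97M-V/def2-TZVP: this step's barrier moves by -1.5 kcal/mol between the two. Of its class 49 steps are computed alike: for them that move has a median of -1.4 kcal/mol, and eight of ten lie between -1.9 kcal/mol and -0.8 kcal/mol: this step lies inside that span. For a next step of this class computed alike: add the class's median to the barrier at M06-2X/def2-TZVP and allow for 0.6 kcal/mol: so near the sum came to the barrier at ωB97M-V/def2-TZVP in eight of ten or more of these steps. Tried on this step: 8.3 kcal/mol expected, 8.2 kcal/mol found at ωB97M-V/def2-TZVP: off by 0.1 kcal/mol, inside the allowance.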